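Which bonds change in this step, `C[S@:9](=[O:7])[C:6]1(CC#N)CCCC[CH2:5]1>>C[S:9][OH:7].N#CC[C:6]1=[CH:5]CCCC1`?

H5-O7 has to be made, while H5-C5 and C6-S9 have to be broken. The step drawn here, read from left to right, is a sulfoxide syn elimination. The left side holds one molecule, `C[S@:9](=[O:7])[C:6]1(CC#N)CCCC[CH2:5]1`, built on a six-membered carbon ring. The ring carbon C6 carries two groups: a cyanomethyl group, which is a methylene joined to the cyano group, and the sulfur S9. Besides C6, S9 bears a methyl group and O7, the oxygen drawn with a double bond to it, and the drawing specifies the configuration at this sulfur. C5, a ring neighbour of C6, is a methylene carbon, and H5 is one of its two hydrogens. The right side holds two molecules. H5 passes from C5 to O7. In `C[S:9][OH:7]`, S9 is bonded to the methyl group and to O7, the bond between sulfur and oxygen is drawn single, and O7 carries the former H5 as a hydroxyl hydrogen. The other product, `N#CC[C:6]1=[CH:5]CCCC1`, is a ring alkene: C5-C6 rises to a double bond, C6 carries the cyanomethyl group, and C5 has one hydrogen.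

The two levels differ in how the energy is computed, not in the structures: the geometries are those of B3LYP-D3(BJ)/def2-SVP; each reaction energy is taken between the separate, relaxed molecules of the two sides; electronic energies in the gas phase are used throughout. This step's reaction energy is 0.8 kcal/mol at B3LYP/def2-SVP and 11.7 kcal/mol at B3LYP-D3(BJ)/def2-SVP: the reaction energy shifts by +10.9 kcal/mol. Within the class, over 121 counted steps, the same change of level shifts the reaction energy by +8.4 kcal/mol in the median, by +6.2 kcal/mol to +11.4 kcal/mol in eight of ten; this step is not among those counted; it lies inside that span. Given a further step of the class, add 8.4 kcal/mol to the value at B3LYP/def2-SVP, and the result estimates that step's reaction energy at B3LYP-D3(BJ)/def2-SVP, usually to within 3.0 kcal/mol, as far as that span reaches from the median; the margin tells how well the one level can stand in for the other in this class, not how accurate either is. For this step the rule yields 0.8 kcal/mol plus 8.4 kcal/mol, that is 9.2 kcal/mol; the value computed at B3LYP-D3(BJ)/def2-SVP is 11.7 kcal/mol, a gap of 2.5 kcal/mol, inside the margin; without the median shift the two values lie 10.9 kcal/mol apart.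

How often such an estimate holds was counted on some computed cases of the class; for further cases it may hold less often.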